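In `C[N+:9]([C-:7](C1OCCO1)[CH:8]=[CH2:6])=[CH2:4]>>C[N:9]1[C:7](C2OCCO2)=[CH:8][CH2:6][CH2:4]1`, the bonds to be made and broken amount to one new bond, C4-C6. As drawn, from left to right, this step is a 1,5-electrocyclisation of a C-vinyl azomethine ylide. The reactant `[CH2:6]=[CH:8][C-:7](C1OCCO1)[N+:9](=[CH2:4])C` carries a formal positive charge on N9 and a formal negative charge on C7. N9 bears a methyl group and is double-bonded to C4, a methylene end. C7 bears a dioxolane ring, attached through the carbon between its two oxygens, and a vinyl group with C8 as its inner carbon and C6 as its methylene end. The new bond joins the two methylene ends, C4 and C6. N9-C4 drops to a single bond, C8-C6 drops to a single bond, and C7-C8 rises to a double bond. The product `C[N:9]1[CH2:4][CH2:6][CH:8]=[C:7]1C1OCCO1` is a neutral five-membered ring of N9, C7, C8, C6 and C4. In it the dioxolane ring stands on the alkene carbon C7, next to N9, and C6 and C4 are adjacent methylene groups. The level is B3LYP-D3(BJ)/def2-SVP throughout, and the kind of energy is electronic; each barrier stands above the reactant at its lowest located minimum; no structure was relaxed in a solvent model: each such model acts on the gas-phase geometries as they are. This step's barrier is 12.0 kcal/mol in a conductor-like polarizable continuum model of acetonitrile and 11.6 kcal/mol in the SMD (solvation model based on density) continuum model of acetonitrile, a shift of -0.4 kcal/mol with the change of model. Looking at all 169 counted steps of this class, the shift of the barrier has -0.5 kcal/mol as its median and -0.6 kcal/mol to -0.3 kcal/mol as the span of eight in ten; this step belongs to those counted and lies within that span. Where a further step of this class comes in, take 0.5 kcal/mol off the value in the conductor-like model of acetonitrile, and the result estimates that step's barrier in the SMD model of acetonitrile, in most cases within 0.2 kcal/mol (so far does the span reach from its median); what the margin covers is the shift's spread among the counted steps, not a model's error. With this step's own numbers the rule reads 12.0 kcal/mol less 0.5 kcal/mol, or 11.5 kcal/mol; computed in the SMD model of acetonitrile, the barrier is 11.6 kcal/mol, so that 0.1 kcal/mol lies between the two, inside the margin; with nothing taken off the gap would be 0.4 kcal/mol.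

How often such an estimate holds was counted on some computed cases of the class; for further cases it may hold less often.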